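The alkyne `[CH:8]#[CH:1]` carries one hydrogen on each of its carbons, C1 and C8; the sulfenic acid `C[S:5][OH:3]` carries a methyl group on S5 and the oxygen O3 with its hydrogen H3. The reaction as drawn is `[CH:8]#[CH:1].C[S:5][OH:3]>>C[S@:5]([CH:1]=[CH2:8])=[O:3]`. The step drawn here, read from left to right, is a syn addition of a sulfenic acid to an alkyne over five centres, giving the vinyl sulfoxide. On the oxygen side the O3-H3 bond breaks, and H3 ends on C8 in the new C8-H3 bond. The other alkyne carbon, C1, takes up sulfur: the C1-S5 bond forms. The two new bonds stand on the two carbons of the triple bond C8-C1, which is drawn as a double bond in the product. S5 now bears the methyl group, C1 and O3, which has lost its hydrogen and is drawn doubly bonded to sulfur; S5 is drawn as a stereocentre. C1 bears one hydrogen, C8 two. Geometries from B3LYP-D3(BJ)/def2-SVP; on them electronic energies in the gas phase, barriers from the separated molecules. Between B3LYP-D3(BJ)/def2-SVP and B3LYP-D3(BJ)/def2-TZVP this step's barrier moves by +1.3 kcal/mol: from 7.6 kcal/mol to 8.9 kcal/mol. Computed alike, 338 steps of its class show a median move of +1.7 kcal/mol; eight of ten are found in the span from +1.2 kcal/mol to +2.8 kcal/mol: this step lies inside that span. For a next step computed alike expect the barrier at B3LYP-D3(BJ)/def2-TZVP within 1.1 kcal/mol of its barrier at B3LYP-D3(BJ)/def2-SVP plus the class's median: in eight of ten cases or more a counted step stayed within the allowance. Taken as it is, this step's barrier at B3LYP-D3(BJ)/def2-SVP misses the one at B3LYP-D3(BJ)/def2-TZVP by 1.3 kcal/mol; the sum with the median, 9.3 kcal/mol, is 0.4 kcal/mol off, within the allowance. This step is one of the 338 steps counted.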